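We begin with what the forecaster could see, and what not. It had the structures, the bonds that change, the level and the medium, and it had no number from the calculation. So let us put the same drawing on the board and stand where it stood: `C1CC([c:6]2[cH:5][cH:12][c:2]([O:8][CH2:4][CH:11]=[CH2:13])[cH:1][cH:7]2)C1>>C1CC([C:6]2=[CH:5][C@H:12]([CH2:13][CH:11]=[CH2:4])[C:2](=[O:8])[CH:1]=[CH:7]2)C1`

Let us walk through the left side slowly. O8 joins C2 of a benzene ring to C4 of an allyl chain, and from C4 the chain runs through C11 to the terminal carbon C13. C12 is a ring carbon next to C2 and still carries its hydrogen. Across the ring from C2, at C6, hangs a cyclobutyl group. Now the right side. O8 is a carbonyl oxygen on C2, C12 carries the chain through C13, and the far end of the chain is now C4, with a double bond to C11. So C12-C13 forms and O8-C4 breaks. Tracing the rest with a finger, C11-C13 drops to a single bond, C4-C11 rises to a double bond, and C2-O8 rises to a double bond. In the ring, C12-C2, C12-C5 and C2-C1 drop to single bonds, and the double bonds now stand at C5-C6 and C7-C1.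

The step drawn here, read from left to right, is a Claisen-type [3,3]-sigmatropic rearrangement of an allyl vinyl or allyl aryl ether, sulfide or amine.

Three questions go on the board: how high, how long, and where along the path. The forecaster reasoned that the barrier must pay for the benzene ring given up in the product, and that the new carbonyl bond would repay this only in part. The forecaster guessed one figure for that barrier. The forecaster pictured O8-C4 stretched past its normal length at the saddle point and C12-C13 still long, and it guessed a distance for each. The forecaster reasoned that the product without its benzene ring should lie above the ether in energy. The forecaster concluded that the transition state should therefore shift toward the product side and be late.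

Now we turn to the calculation, and we start with the geometry. At the saddle point the six atoms of the ring in which the bonds form and break lie roughly as in the chair form of cyclohexane. Let us take the oxygen side of that ring. The ether linkage begins with an O8-C4 distance of 1.42 Å at the reactant end of the path, and the optimised saddle point has an O8-C4 distance of 2.14 Å at the transition state. The forecast of 1.95 Å for O8-C4 turned out 0.19 Å too short.

Then we cross to the carbon side, where the computed path gives a C12-C13 distance of 1.57 Å at the product end of the path, and the saddle point has a C12-C13 distance of 2.20 Å at the transition state. The forecast of 2.25 Å for C12-C13 turned out 0.05 Å too long, which counts as a hit.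

Distances alone leave the electrons out, so we need a yardstick for them. The bond orders are of Wiberg's kind, in the IAO basis and the charges are IAO charges, at B3LYP-D3(BJ)/def2-SVP. At the saddle point we find O8-C4 with a bond order of 0.28 at the transition state and C12-C13 with a bond order of 0.37. The allyl chain has C4-C11 with a bond order of 1.52 and C11-C13 with a bond order of 1.42. Next to the oxygen we write down C2-O8 with a bond order of 1.45 and C12-C2 with a bond order of 1.16. Going on round the ring we meet C12-C5 with a bond order of 1.27, C5-C6 with a bond order of 1.54 and C2-C1 with a bond order of 1.19. The last two entries on that part of the board are C6-C7 with a bond order of 1.25 and C7-C1 with a bond order of 1.60.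

How far have the two drawn bonds come? O8-C4 has covered 70% of the way to its product bond order, and C12-C13 has covered 39% of the way to its product bond order. The two forming and breaking bonds have made 55% of their change in bond order on average. The blind forecast that the transition state would be late does not hold: the transition state is central. At the transition state, O8-C4 is further along than C12-C13, and along the path O8-C4 changes before C12-C13. The path runs in one stage.

Let us also put the charges beside each other, atom by atom. On the oxygen we write down O8 with a charge of -0.33 e at the reactant end of the path and O8 with a charge of -0.45 e at the transition state. Its partner in the breaking bond gives C4 with a charge of -0.04 e at the reactant end of the path and C4 with a charge of -0.15 e at the transition state. At the other end of the ring stands C13 with a charge of -0.29 e at the reactant end of the path and C13 with a charge of -0.20 e at the transition state. Its ring partner gives C12 with a charge of -0.17 e at the reactant end of the path and C12 with a charge of -0.15 e at the transition state.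

What remains on the board is the height of the climb. The setting, unless another is named: electronic energy, PBE0-D3(BJ)/def2-TZVP//B3LYP-D3(BJ)/def2-SVP, the gas phase, with a barrier measured from the reactant at its lowest located minimum. The step as drawn carries a reaction energy that comes to 9.0 kcal/mol between the reactant and the product, each at its lowest located minimum, in electronic energy at PBE0-D3(BJ)/def2-TZVP//B3LYP-D3(BJ)/def2-SVP in the gas phase. For the climb itself the calculation gives a barrier of 36.1 kcal/mol above the reactant at its lowest located minimum, in electronic energy at PBE0-D3(BJ)/def2-TZVP//B3LYP-D3(BJ)/def2-SVP in the gas phase. The blind forecast of 33.0 kcal/mol for the barrier in electronic energy above the reactant at its lowest located minimum at PBE0-D3(BJ)/def2-TZVP//B3LYP-D3(BJ)/def2-SVP in the gas phase turned out 3.1 kcal/mol too low.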